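Let us put the two rings on the board: `[O:2]=[C:1]1[O:3][C:9](Br)=[C:10](Cl)[C:5]1=[O:8]` and `CC(=O)c1ccc([C:9]2=[C:10](Cl)[C:5](=[O:8])[C:1](=[O:2])[O:3]2)cc1`. Both are five-membered rings. In each, C10 carries chlorine, C1 and C5 are neighbouring carbonyl carbons, and O3 links C1 to C9. The one change sits on C9, which carries bromine in the bromo member and a 4-acetylphenyl group in the other. That group stands directly on a reacting atom, next to O3 and C10. Reading across the arrows, we see that O3-C1 and C1-C5 both break, and C1 leaves with O2 as carbon monoxide. In the drawn products, `[O:8]=[C:5]=[C:10](Cl)[C:9](=[O:3])Br` and `CC(=O)c1ccc([C:9](=[O:3])[C:10](Cl)=[C:5]=[O:8])cc1`, C5 is the ketene carbon and C9 is a carbonyl carbon bonded to O3.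

The forecaster reasoned that C9 would carry developing positive character as O3 donated into it. It reasoned that a group able to spread charge into C9 would lower the barrier, while one that only pulled density away would raise it. The forecaster thought the aryl ring could delocalize that charge and conjugate with the forming ketone. The forecaster judged that bromine would pull strongly through its bond and donate poorly through its lone pairs. The forecaster expected the 4-acetylphenyl member to have the lower barrier, and it guessed a definite gap.

For the energies of this pair, the level is ωB97M-V/def2-TZVP//B3LYP-D3(BJ)/def2-SVP in the gas phase and the energies are given in electronic energy, unless something else is named; a barrier is counted from the reactant at its lowest located minimum. The blind forecast that the 4-acetylphenyl member would have the lower barrier does not hold: the barrier in electronic energy above the reactant at its lowest located minimum at ωB97M-V/def2-TZVP//B3LYP-D3(BJ)/def2-SVP in the gas phase for the bromo member, 22.6 kcal/mol, is lower than that for the 4-acetylphenyl member, 32.6 kcal/mol. Now the size of the gap: the blind forecast of 3.0 kcal/mol for the gap by which the 4-acetylphenyl member would lie below the other, both barriers taken in electronic energy above the reactant at its lowest located minimum at ωB97M-V/def2-TZVP//B3LYP-D3(BJ)/def2-SVP in the gas phase, came out 13.0 kcal/mol too large. Side by side, the barrier in electronic energy above the reactant at its lowest located minimum at ωB97M-V/def2-TZVP//B3LYP-D3(BJ)/def2-SVP in the gas phase of the bromo member lies 10.0 kcal/mol below that of the 4-acetylphenyl member.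

We now look at each transition state, and first we fix our terms: charges are IAO charges and bond orders are Wiberg bond orders in the IAO basis, at B3LYP-D3(BJ)/def2-SVP. The varied group sits on C9, and O3 is bonded to C9. We start with O3-C1. O3-C1 at the transition state of the 4-acetylphenyl member, 2.17 Å, and that bond at the transition state of the bromo member, 2.20 Å, are about the same. Then we turn to C1-C5, the other breaking bond. C1-C5 at the transition state of the 4-acetylphenyl member, 2.15 Å, is longer than that bond at the transition state of the bromo member, 2.00 Å. Within each member, we compare the two. O3-C1 is further along than C1-C5 at the transition state of the bromo member, and at the transition state of the 4-acetylphenyl member, O3-C1 is further along than C1-C5. Along the path, the transition state is late in both members.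

Next we read the charges on the carbons of those bonds. On the departing carbon, the charge on C1 at the transition state of the 4-acetylphenyl member, 0.26 e, is more negative than that at the transition state of the bromo member, 0.31 e. At its former neighbour, the charge on C5 at the transition state of the bromo member, 0.40 e, is more negative than that at the transition state of the 4-acetylphenyl member, 0.43 e.

Where does the step end? Each member ends as carbon monoxide and its ketene, and the reaction energy in electronic energy between the separate, relaxed molecules of the two sides at ωB97M-V/def2-TZVP//B3LYP-D3(BJ)/def2-SVP in the gas phase for the bromo member, 6.5 kcal/mol, is lower than that for the 4-acetylphenyl member, 20.1 kcal/mol.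

That leaves the ring oxygen. The charge on O3 at the transition state of the bromo member, -0.37 e, is more positive than that at the transition state of the 4-acetylphenyl member, -0.41 e. Does the charge on O3 at the transition state go along with the barrier in this pair?

In this pair the lower barrier in electronic energy above the reactant at its lowest located minimum at ωB97M-V/def2-TZVP//B3LYP-D3(BJ)/def2-SVP in the gas phase goes with the less negative charge on O3 at the transition state.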